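The reactant `CNC(=O)/[CH:3]=[CH:9]\[O:6][CH2:8][CH:4]=[CH2:1]` carries one substituent on its reacting atoms: a methylamide group on C3. C3 is double-bonded to C9, and C9 holds the ether oxygen O6. O6 is joined to the methylene carbon C8, C8 is joined to C4, and C4 is double-bonded to the terminal methylene carbon C1. The double bond between C3 and C9 is Z, with the amide on C3 cis to O6.

These six atoms make up the reaction `CNC(=O)/[CH:3]=[CH:9]\[O:6][CH2:8][CH:4]=[CH2:1]>>CNC(=O)[C@@H:3]([CH2:1][CH:4]=[CH2:8])[CH:9]=[O:6]`. C3-C1 forms and O6-C8 breaks. C9-O6 rises to a double bond and C8-C4 rises to a double bond, while C3-C9 drops to a single bond and C4-C1 drops to a single bond. Both paths share these bond changes and the product `C=CC[C@@H](C=O)C(=O)NC`. What separates them is the shape of the ring of six atoms at the transition state: a boat on one path and a chair on the other, with the amide carbonyl group s-trans to the C3-C9 double bond on both.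

What would the structures alone suggest? The forecaster expected that the chair path would have the lower barrier. It reasoned that eclipsing between the vinyl and allyl fragments would burden the boat. The forecaster thought that the Z amide would be pushed toward a pseudoaxial position in the chair, at some cost. It expected that the amide-bearing carbon could lean over the allyl double bond in the boat with some attractive overlap. The forecaster judged that the amide would erode the chair preference without removing it, and that the chair would still lie below the boat.

Barriers are counted from the reactant at its lowest located minimum; unless something else is named they are given in electronic energy, in the gas phase, at ωB97M-V/def2-TZVP//B3LYP-D3(BJ)/def2-SVP. As to the order of the two paths, the blind forecast that the chair path would have the lower barrier holds: the barrier in electronic energy above the reactant at its lowest located minimum at ωB97M-V/def2-TZVP//B3LYP-D3(BJ)/def2-SVP in the gas phase on the chair path, 28.5 kcal/mol, is lower than that on the boat path, 32.9 kcal/mol. The blind forecast of 3.0 kcal/mol for the gap by which the chair path would lie below the other, both barriers taken in electronic energy above the reactant at its lowest located minimum at ωB97M-V/def2-TZVP//B3LYP-D3(BJ)/def2-SVP in the gas phase, came out 1.4 kcal/mol too small, which counts as a hit.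

Next come the transition states themselves. Bond orders are Wiberg bond orders in the IAO basis, at B3LYP-D3(BJ)/def2-SVP. The transition state is central in both paths. On the boat path, O6-C8 has covered 63% of the way to its product bond order at the boat transition state, and at the boat transition state, C3-C1 is less advanced than O6-C8. On the chair path, O6-C8 has covered 56% of the way to its product bond order at the chair transition state, and at the chair transition state, C3-C1 is less advanced than O6-C8.

Which path does the calculation favour? The chair path is favoured over the boat path, of the paths computed. For the size of the gap, the barrier in electronic energy above the reactant at its lowest located minimum at ωB97M-V/def2-TZVP//B3LYP-D3(BJ)/def2-SVP in the gas phase of the chair path lies 4.4 kcal/mol below that of the boat path.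

What sets the two saddle points apart? The two paths are about the same in the mean share of their change in bond order that the two forming and breaking bonds have made and the share of its change in bond order that C3-C1 has made, all at the transition state. The paths part at one further measure: the synchronicity at the boat transition state, 0.54, is smaller than that at the chair transition state, 0.63.

And the reaction energy? The reaction energy in electronic energy between the separate, relaxed molecules of the two sides at ωB97M-V/def2-TZVP//B3LYP-D3(BJ)/def2-SVP in the gas phase on the boat path, -17.2 kcal/mol, and that on the chair path, -17.3 kcal/mol, are about the same.

A second pair of barriers remains: the barrier in electronic energy above the reactant at its lowest located minimum at B3LYP-D3(BJ)/def2-SVP in the gas phase on the boat path, 26.8 kcal/mol, is higher than that on the chair path, 22.8 kcal/mol.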